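Question: which bonds change in the step `COC(=O)C[N+:8]([BH-:9](C)C)=[CH2:1]>>COC(=O)C[N:8]([B:9](C)C)[CH3:1]`, and how high is its barrier?

In the reactant `[CH2:1]=[N+:8](CC(=O)OC)[BH-:9](C)C`, N8 carries three groups: the methylene end C1, joined to it by a double bond; B9; and a methylene carbon that bears the methyl ester group. Besides N8, B9 carries two methyl groups and H9. The formal charges stand on these two neighbours, plus on N8 and minus on B9.

The step drawn here, read from left to right, is a hydride shift from boron to carbon in the Lewis adduct of a borane and an imine. The step starts from the Lewis adduct of the borane and the imine, and the B-N bond stays; the saddle point and the path are computed here for that adduct alone, in the gas phase.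

C1 and B9 both stand on N8, so H9 passes between two atoms that share one neighbour. One bond forms and one breaks: B9-H9 breaks and H9-C1 forms. In the same step, C1-N8 drops to a single bond. The product `COC(=O)C[N:8]([CH3:1])[B:9](C)C` has no formal charge on any atom. Its C1 carries three hydrogens, the former H9 among them, and is a methyl group on N8. Its B9 carries no hydrogen and has three neighbours, where the reactant has four: the two methyl carbons and N8.

Barriers are heights above the reactant at its lowest located minimum; the barriers told here are electronic energies, all at B3LYP-D3(BJ)/def2-SVP; no structure was relaxed in a solvent model: each such model acts on the gas-phase geometries as they are. The barrier of this step is 27.3 kcal/mol in the gas phase, 28.7 kcal/mol in a conductor-like polarizable continuum model of toluene: a change of +1.4 kcal/mol. Across the 108 steps counted in this class, the barrier shifts by a median of +1.4 kcal/mol, in eight of ten steps by +1.0 kcal/mol to +1.8 kcal/mol; this step belongs to those counted and lies within that span. Should a further step of the class come up, to get the barrier in the conductor-like model of toluene, add 1.4 kcal/mol to the one in the gas phase, plus or minus 0.4 kcal/mol, the farthest that the span runs from its median; such a margin leaves the continuum model's own error aside. For the step at hand, 27.3 kcal/mol plus 1.4 kcal/mol gives 28.7 kcal/mol, the very value computed in the conductor-like model of toluene, to the tenth; the barrier in the gas phase, left as it is, lies 1.4 kcal/mol from the value computed in the conductor-like model of toluene.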